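What sits on the reacting atoms can be read from the drawing: `FC(F)[C@H:5]1[CH:3]=[CH:6][O:1]1>>FC(F)/[CH:5]=[CH:3]/[CH:6]=[O:1]`. As drawn, from left to right, this step is a four-electron ring opening of a 2H-oxete.

What is the reactant? It is a four-membered ring of O1, C5, C3 and C6, with one double bond, between C3 and C6. Each of those two carbons carries one hydrogen. O1 is the ring oxygen, and it links C6 to C5.

What stands on C5? This ring carbon has four single bonds: to O1, to C3, to a hydrogen and to a difluoromethyl group. It is the one stereocentre of the drawn reactant. The carbon of the difluoromethyl group carries a hydrogen and both fluorines and has no label. The fluorines therefore sit one carbon out from C5, on no reacting atom.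

Which bonds change? O1-C5 breaks, and this opens the ring. O1-C6 rises to a double bond. C3-C5 rises to a double bond. C6-C3 drops to a single bond. No pair of atoms that stands unbonded in the reactant becomes bonded, and no atom enters or leaves: reactant and product are isomers.

What is new in the product? It is an open chain with two double bonds, one to oxygen and one between carbons. C6 now bears O1 as the oxygen of an aldehyde end. C5 has ceased to be a stereocentre and bears its hydrogen and the difluoromethyl group on the new carbon-carbon double bond, which is drawn trans.

Counted from the reactant at its lowest located minimum: electronic energies, gas phase, geometries from B3LYP-D3(BJ)/def2-SVP throughout. This step's barrier is 34.0 kcal/mol at M06-2X/def2-TZVP and 31.1 kcal/mol at ωB97M-V/def2-TZVP: it moves by -2.9 kcal/mol. Over 206 steps of the class, computed alike, that change has a median of -2.7 kcal/mol; its middle eight tenths run from -3.1 kcal/mol to -2.3 kcal/mol: this step lies inside that span. What to allow for on a next step of this class computed alike: 0.4 kcal/mol around the barrier at M06-2X/def2-TZVP with the class's median added, as in eight of ten or more of these steps. Held against this step: the sum, 31.3 kcal/mol, lies 0.2 kcal/mol from the barrier at ωB97M-V/def2-TZVP, 31.1 kcal/mol: inside the allowance.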